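`CS[C@@H]1C[C@:1]2(C)[N:5]=[CH:7][C@H:2]1[N:6]=[N:9]2>>CS[C@@H]1C[C:1](C)=[N:5][CH:7]=[CH:2]1.[N:6]#[N:9]`

`C[C@:1]12C[C@H](C3CC3)[C@H:2]([CH:7]=[N:5]1)[N:6]=[N:9]2>>C[C:1]1=[N:5][CH:7]=[CH:2][C@@H](C2CC2)C1.[N:6]#[N:9]`

One class holds both reactions shown: taken from left to right as drawn, either one is a retro-Diels-Alder loss of dinitrogen from the bridged adduct of an azine and an alkene or allene.

The methylthio member and the cyclopropyl member share one left-hand skeleton: a single bicyclic molecule in which two bridgehead carbons are linked by three bridges of two atoms each, and every ring of that skeleton has six members. The bridgeheads are C1, which bears a methyl group, and C2, which bears a hydrogen. One bridge is the nitrogen pair, with N9 on C1 and N6 on C2, joined by a double bond. The second bridge has N5 on C1 and C7 on C2, also joined by a double bond. The third bridge is a methylene carbon on C1 and a ring carbon on C2. The right-hand side of each member holds two molecules: dinitrogen and a monocyclic six-membered ring. C1-N9 and N6-C2 break. N9-N6 rises to a triple bond, C1-N5 rises to a double bond, C2-C7 rises to a double bond, and C7-N5 drops to a single bond. The one group changed is a methylthio group in the methylthio member and a cyclopropyl group in the cyclopropyl member. On each side of each reaction it stands on the ring carbon bonded to C2, next to an atom whose bonds change.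

For both members the reaction energy is taken between the separate, relaxed molecules of the two sides, right-hand side less left-hand side; gas phase and electronic energy are common to the four reaction energies; lower means more negative or less positive, and a lower member is named only where the two differ by more than 1.0 kcal/mol; structures are not part of the comparison: reactants and products are those optimised at B3LYP-D3(BJ)/def2-SVP for both levels.

At B3LYP-D3(BJ)/def2-SVP, -35.2 kcal/mol is computed as the reaction energy of the methylthio member, -31.5 kcal/mol as that of the cyclopropyl member; the two differ by 3.7 kcal/mol, with the methylthio member the lower.

The reaction energies at B3LYP-D3(BJ)/def2-TZVP are -40.5 kcal/mol (the methylthio member) and -36.8 kcal/mol (the cyclopropyl member); the difference comes to 3.7 kcal/mol, and the lower value belongs to the methylthio member.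

Subtracting the methylthio member's reaction energy from the cyclopropyl member's gives the energy of a formal exchange: the cyclopropyl member's reaction forwards, the methylthio member's backwards.

The step from B3LYP-D3(BJ)/def2-SVP to B3LYP-D3(BJ)/def2-TZVP changes the reaction energy of the methylthio member by -5.3 kcal/mol and that of the cyclopropyl member by -5.3 kcal/mol; the difference is +3.7 kcal/mol both times: unchanged to the tenth.

The count for this class covers 416 pairs built from 385 reactions: one reaction energy shifts by 5.7 kcal/mol and a pair's difference by 0.2 kcal/mol (median sizes); in eight pairs out of ten the difference changes by 0.5 kcal/mol at most; a lower member can be named at B3LYP-D3(BJ)/def2-SVP in 191 pairs: at B3LYP-D3(BJ)/def2-TZVP the same member is lower in 182, the other in none, and the call is too close in 9; this pair is one of the pairs counted for the class.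

If a pair is a new one of this class, no correction is applied: the difference at B3LYP-D3(BJ)/def2-SVP is taken over at B3LYP-D3(BJ)/def2-TZVP, and eight times out of ten that misses by 0.5 kcal/mol or less; the lower member stays the lower in 182 of 191 pairs that can be ranked; one reaction energy alone shifts by 5.7 kcal/mol in the median, at least double the 0.2 kcal/mol of a difference; whether either level is right in itself, these counts do not say.

In this pair the difference is the same to the tenth at both settings, within the rule's 0.5 kcal/mol; at B3LYP-D3(BJ)/def2-SVP as at B3LYP-D3(BJ)/def2-TZVP, the lower reaction energy belongs to the methylthio member.

How often such an estimate holds was counted on some computed cases of the class; for further cases it may hold less often.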